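`CO[C:6](=O)[CH-:1][N+:4](C)(C)[C@H:2](C)[CH:5]=[CH2:3]`

Let us stand at the board and begin with what the drawing hands us. C1 carries a formal negative charge, and two neighbours flank it: the ester carbon C6 on one side and the positively charged nitrogen N4 on the other. N4 holds two methyl groups as well, and its fourth bond goes to C2. C2 bears a methyl group and C5, and C5 is joined by a double bond to C3, a methylene end. Here is the step as drawn: `CO[C:6](=O)[CH-:1][N+:4](C)(C)[C@H:2](C)[CH:5]=[CH2:3]>>CO[C:6](=O)[C@@H:1]([CH2:3]/[CH:5]=[CH:2]\C)[N:4](C)C`. As drawn, from left to right, this step is a [2,3]-sigmatropic rearrangement of an allylic sulfonium or ammonium ylide.

Now we read the two sides against each other. C3-C1 forms and C2-N4 breaks. C5-C2 rises to a double bond and C3-C5 drops to a single bond. If we walk from C1 through N4, C2 and C5 to C3, we pass five atoms, and the new bond joins the two ends of that chain. On the right N4 is a neutral amine nitrogen carrying two methyl groups, C1 bears no formal charge, and the ester group stays on C1. The stereocentre drawn at C2 on the left is gone on the right, where C1 is the stereocentre.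

Two conventions come next, for the words we use from here on. By bond order is meant the Wiberg bond order in the IAO basis. The setting, unless another is named: electronic energy, B3LYP-D3(BJ)/def2-SVP, the gas phase, with a barrier measured from the minimum at the reactant end of the path.

Our eyes go to the pair C3-C1 and C2-N4. 1% of the way along the stretch of the path in which the bonds change, the electronic energy at B3LYP-D3(BJ)/def2-SVP in the gas phase lies 1.2 kcal/mol above the minimum at the reactant end of the path; C3-C1 measures 3.04 Å (bond order 0.05), C2-N4 measures 1.70 Å (0.74).

How high is the barrier from the reactant end? The calculation finds a barrier that comes to 2.5 kcal/mol in electronic energy above the minimum at the reactant end of the path at B3LYP-D3(BJ)/def2-SVP in the gas phase. Beside it stands a barrier that comes to 9.5 kcal/mol in electronic energy above the minimum at the reactant end of the path at ωB97M-V/def2-TZVP//B3LYP-D3(BJ)/def2-SVP in the gas phase.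

The path runs in one stage. Where on that path does the transition state lie? The transition state lies at 13% of the stretch of the path in which the bonds change. How far have C3-C1 and C2-N4 come there? The two forming and breaking bonds have made 22% of their change in bond order at the transition state, on average: by that measure (under 40% early, over 60% late) it is early; where it lies on the way, in per cent of the stretch, is another measure.

Do C3-C1 and C2-N4 change together or one after the other? Along the path C2-N4 changes before C3-C1.

C1 and C3 are the atoms of the new bond, C2 and N4 those of the old one. How do C3-C1 and C2-N4 stand at the middle of the stretch? 50% of the way along the stretch of the path in which the bonds change, the electronic energy at B3LYP-D3(BJ)/def2-SVP in the gas phase lies 1.9 kcal/mol below the minimum at the reactant end of the path; C3-C1 measures 2.57 Å (bond order 0.31), C2-N4 measures 2.49 Å (0.17).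

From the point at 50% of that stretch the energy has 40.6 kcal/mol yet to fall to the minimum at the product end of the path. The calculation gives a reaction energy of -42.5 kcal/mol in electronic energy between the minima at the two ends of the path at B3LYP-D3(BJ)/def2-SVP in the gas phase.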